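`C[N+:8](=[CH2:5])[N-:7]C(=O)C(F)(F)F.COB(OC)[C:6]#[CH:1]>>COB(OC)[C:6]1=[CH:1][N:7](C(=O)C(F)(F)F)[N:8](C)[CH2:5]1`

`C[N+:8](=[CH2:5])[N-:7]C(=O)C(F)(F)F.Fc1ccc([C:6]#[CH:1])cc1>>C[N:8]1[CH2:5][C:6](c2ccc(F)cc2)=[CH:1][N:7]1C(=O)C(F)(F)F`

Each of the two reactions drawn here, read from left to right, is a 1,3-dipolar cycloaddition of an azomethine imine to an alkyne.

The one change between the two structures is the group on C6 of the alkyne: the dimethoxyboryl member carries there a boron atom with two methoxy groups, and the 4-fluorophenyl member a benzene ring, bonded to C6 through one ring carbon, with a fluorine atom on the ring carbon opposite that one. The azomethine imine is the same molecule in both reactions. Its chain of three atoms runs from the methylene carbon C5 through N8, which bears a methyl group and the formal positive charge, to N7, which bears the formal negative charge and a trifluoroacetyl group. The other end of each alkyne, C1, bears a hydrogen atom.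

In both members two bonds form, C5-C6 and N7-C1, and these join the ends of the three-atom chain to the two alkyne carbons. C5-N8 drops to a single bond, and the triple bond C6-C1 becomes a double bond; no bond is lost outright. C6, the atom that bears the changed group, is itself one of the atoms that gains a bond. Each product is a neutral five-membered ring of three carbon atoms and two adjacent nitrogen atoms. In it, C5 is a methylene between N8 and C6.

The geometries come from B3LYP-D3(BJ)/def2-SVP for both levels; no lower barrier is named where the two lie within 1.0 kcal/mol; the zero of both barriers is the separated molecules; electronic energy and the gas phase apply to every barrier here.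

The dimethoxyboryl member comes to a barrier of 9.6 kcal/mol at M06-2X/def2-TZVP, the 4-fluorophenyl member to one of 13.3 kcal/mol, a gap of 3.7 kcal/mol with the dimethoxyboryl member as the lower.

At ωB97M-V/def2-TZVP the calculation gives 8.7 kcal/mol for the dimethoxyboryl member and 11.9 kcal/mol for the 4-fluorophenyl member; between the two lies a gap of 3.2 kcal/mol, the dimethoxyboryl member being the lower.

The change from M06-2X/def2-TZVP to ωB97M-V/def2-TZVP moves the dimethoxyboryl member's barrier by -0.9 kcal/mol and the 4-fluorophenyl member's by -1.4 kcal/mol; taken as the 4-fluorophenyl member's barrier less the dimethoxyboryl member's, the gap is +3.7 kcal/mol at M06-2X/def2-TZVP and +3.2 kcal/mol at ωB97M-V/def2-TZVP, a move of 0.5 kcal/mol.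

Among 158 counted pairs that 167 reactions of the class form, a barrier's move has a median size of 1.0 kcal/mol, a gap's move one of 0.2 kcal/mol, and eight of ten gaps move by no more than 0.3 kcal/mol; of the 119 pairs whose gap is called at M06-2X/def2-TZVP, the order at ωB97M-V/def2-TZVP is the same in 119, the reverse in none and too close to call in none; the count takes in this pair too.

For a further pair of this class, the gap at M06-2X/def2-TZVP stands for the gap at ωB97M-V/def2-TZVP, give or take 0.3 kcal/mol in eight cases of ten; the barriers themselves move at least twice as far: 1.0 kcal/mol in the median against 0.2 kcal/mol; these numbers leave aside how near either level comes to the truth.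

Here the gap moves by 0.5 kcal/mol, which is beyond the allowance of 0.3 kcal/mol; the order of the two holds, with the dimethoxyboryl member the lower at M06-2X/def2-TZVP as at ωB97M-V/def2-TZVP.

How often such an estimate holds was counted on some computed cases of the class; for further cases it may hold less often.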